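What the forecaster could see in this case were the drawn structures, the bonds that change, the level and the medium; it could see no number of the calculation. The step as drawn is `C[C@H:6]1[C:3](=[O:8])[CH2:7][CH:9]=[C:4]1c1cccc(C#N)c1>>C/[CH:6]=[C:4](\c1cccc(C#N)c1)[CH:9]=[CH2:7].[C-:3]#[O+:8]`. As drawn, from left to right, this step is a cheletropic loss of carbon monoxide from a cyclic ketone to a diene.

The reactant is a five-membered cyclic ketone. C3 is the carbonyl carbon, bonded to O8, C6 and C7. C6 bears a methyl group, C4 bears a phenyl ring with a cyano group, and C7 is a methylene. The ring double bond joins C4 and C9. Two bonds break, C6-C3 and C7-C3, and C3 leaves with O8 as carbon monoxide. C6-C4 rises to a double bond, C4-C9 drops to a single bond and C9-C7 rises to a double bond.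

The forecaster reasoned that the only compensation for breaking two carbon-carbon single bonds would be the developing conjugation of the diene and the incipient triple bond. The aryl ring should pull the barrier down slightly through conjugation in the product. The forecaster judged that the step would be demanding and fixed a figure for its barrier. It reasoned, mistakenly, that electron density left on C6 would spread through C4 into the aryl ring; C4 is the middle carbon of the allyl unit, so such density would spread to C9 instead. The methyl group should add mild stabilization. The forecaster expected C6-C3 to be the more advanced bond at the transition state and C7-C3 to trail, with only hydrogen on C7 and C9. The forecaster concluded that the need to break both bonds would keep the transition state central.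

The path starts with C6-C3 measuring 1.54 Å at the reactant end of the path and C7-C3 measuring 1.53 Å. The optimised transition state has C6-C3 measuring 2.11 Å at the transition state. The forecast of 2.30 Å for C6-C3 came out 0.19 Å too long. For the other breaking bond, the same structure has C7-C3 measuring 2.13 Å. The forecast of 2.05 Å for C7-C3 came out 0.08 Å too short, which counts as a hit.

How far have these bonds come? The bond orders are of Wiberg's kind, in the IAO basis and the charges are IAO charges, at B3LYP-D3(BJ)/def2-SVP. The transition state carries C6-C3 with a bond order of 0.41 at the transition state and C7-C3 with a bond order of 0.40. C6-C3 stands at 57% of its change in bond order, and C7-C3 stands at 59% of its change in bond order. The two breaking bonds have made 58% of their change in bond order on average. The blind forecast that the transition state would be central holds: this is a central transition state. Along the path C7-C3 and C6-C3 change together, with a synchronicity of 0.99 at the transition state.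

Within the carbon chain of the future diene, the transition state has C6-C4 with a bond order of 1.34 at the transition state, C9-C7 with a bond order of 1.43 and C4-C9 with a bond order of 1.38. The departing unit shows C3-O8 with a bond order of 2.25. Its carbon carries 0.39 e on C3 at the reactant end of the path and then 0.20 e on C3 at the transition state.

The energies remain. Unless something else is named, an energy here is an electronic energy at M06-2X/def2-TZVP on geometries from B3LYP-D3(BJ)/def2-SVP in the gas phase, and a barrier is counted from the minimum at the reactant end of the path. For the overall change, the calculation gives a reaction energy of 23.7 kcal/mol in electronic energy between the minima at the two ends of the path at M06-2X/def2-TZVP//B3LYP-D3(BJ)/def2-SVP in the gas phase. The climb to the transition state comes next, across five combinations of functional and basis set. The barrier in electronic energy above the minimum at the reactant end of the path in the gas phase, always with the saddle point and the minima on both sides as optimised at B3LYP-D3(BJ)/def2-SVP, comes to 53.3 kcal/mol at B3LYP-D3(BJ)/def2-SVP, 51.4 kcal/mol at B3LYP-D3(BJ)/6-31G(d), 49.4 kcal/mol at B3LYP-D3(BJ)/def2-TZVP, 54.8 kcal/mol at M06-2X/6-31G(d) and 53.1 kcal/mol at M06-2X/def2-TZVP. The blind forecast of 44.0 kcal/mol for the barrier in electronic energy above the minimum at the reactant end of the path at M06-2X/def2-TZVP//B3LYP-D3(BJ)/def2-SVP in the gas phase came out 9.1 kcal/mol too low.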